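The question is which bonds change in this step, between which atoms, and what sits at those atoms. The step as drawn is `CC[C@:3](CC(F)(F)F)([CH2:4]C)[S@@:6](C)=[O:9]>>CC/[C:3](CC(F)(F)F)=[CH:4]/C.C[S:6][OH:9]`. As drawn, from left to right, this step is a sulfoxide syn elimination. On the reactant side, C3 carries four groups: the sulfur S6, C4, an unlabelled ethyl group, and a methylene bearing a trifluoromethyl group. C3 has no hydrogen of its own. Next to it, C4 is a methylene with a methyl group and two hydrogens, one of them H4. S6 carries a methyl group besides C3 and is drawn with a double bond to O9. On the product side stand an alkene and methanesulfenic acid. Four drawn changes lead from one side to the other. H4 passes from C4 to O9: H4-C4 breaks and H4-O9 forms. C3-S6 breaks, and S6 leaves with its methyl group and O9. C4-C3 rises to a double bond, which makes C3 and C4 the alkene carbons. In the acid, S6 is singly bonded to O9, and O9 bears the former H4. Every barrier is taken from the reactant at its lowest located minimum; every structure stays as optimised in the gas phase; a solvent model changes the energy alone; one level serves throughout, B3LYP-D3(BJ)/def2-SVP, and the energies are electronic. The barrier of this step is 21.5 kcal/mol in the gas phase, 23.5 kcal/mol in a conductor-like polarizable continuum model of acetonitrile: the change of medium shifts the barrier by +2.0 kcal/mol. Looking at all 106 counted steps of this class, the shift of the barrier has +2.0 kcal/mol as its median and +0.8 kcal/mol to +3.0 kcal/mol as the span of eight in ten; this step belongs to those counted and lies within that span. Turning to a further step of this class, its barrier in the gas phase plus 2.0 kcal/mol stands for the one in the conductor-like model of acetonitrile, in most cases within 1.2 kcal/mol, the span's greatest distance from the median; the margin takes up the spread of the shift: how near a continuum model comes to a real solvent is another matter; at 1.2 kcal/mol the margin is over half of the median's 2.0 kcal/mol: the rule says which way the barrier shifts rather than how far. For the step at hand, 21.5 kcal/mol plus 2.0 kcal/mol gives 23.5 kcal/mol, the very value computed in the conductor-like model of acetonitrile, to the tenth; with nothing added the gap would be 2.0 kcal/mol.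

How often such an estimate holds was counted on some computed cases of the class; for further cases it may hold less often.

With the geometries unchanged, a better level, ωB97M-V/def2-TZVP, gives this step a gas-phase barrier of 33.0 kcal/mol.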